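A: Start with the groups beside each moving bond. Case A, `c1([c:4](/[CH:5]=C/[C@H]2OC(=O)C[C@H](O)C2)[c:3]([cH:9]c(c1)Cl)-[c:6]1[cH:7]cc(c[c:2]1[CH3:1])F)Cl`, joins a fluorinated benzene ring to a dichlorinated benzene ring through C6-C3. Of the four atoms beside the axis of case A, C7 bears a hydrogen, C2 bears a methyl group, C9 bears a hydrogen and C4 bears an alkene or imine carbon. That alkene carries a lactone ring with a hydroxyl group on it.

B: Case B, `FC(F)(c1c(c(n(cc1)Cc1n[nH]c(=O)n1C)=O)Oc1c[cH:11][c:10](-[c:16]2[cH:12]ccc[c:14]2[CH3:13])[c:17](F)c1)F`, joins a methylated benzene ring to a fluorinated benzene ring through C16-C10. Next to the axis of case B, C14 bears a methyl group, C12 bears a hydrogen, C17 bears a fluorine and C11 bears a hydrogen. An ether oxygen on the fluorinated ring leads to a pyridone ring with a trifluoromethyl group, and a methylene link runs from its nitrogen to a triazolone ring.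

A: Case C, `[CH3:20][c:19]1[c:22]([cH:24]ccc1)-[c:18]1[c:25](cc(-c2ccnc(N)n2)[nH:21]1)C(=O)N`, joins a methylated benzene ring to a pyrrole ring through C22-C18. Of the four atoms beside the axis of case C, C24 bears a hydrogen, C19 bears a methyl group, N21 bears a hydrogen and C25 bears an acyl carbon. That acyl carbon belongs to a primary amide, and the pyrrole also carries an aminopyrimidine ring.

B: The step, each time, is a turn about the bond linking two aromatic rings, through the flat form. How do the three barriers rank?

A: The source of energies and geometries is a neural network potential named OrbMol v2. Let us follow each turn first. Which atoms meet in case A?

B: In the flat form of case A C2 lines up with C9, and C7 with C4. The twist about C6-C3 of case A is about 70° before the turn, 3° at the transition state and about 75° after the turn. At the saddle point, where C2 of case A meets C9, H1···H9 is down to 1.88 Å. C4-C5 of case A turns as well on the way.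

A: And in case B?

B: In the flat form of case B C14 lines up with C11, and C12 with C17. The angle between the two ring planes of case B reads 0° in the transition structure, against about 65° before the turn and about 65° after the turn. Where C14 of case B passes C11, the nearest approach is H13···H11 at 1.93 Å.

A: Case C brings the pyrrole hydrogen into play. Going through the plane brings C19 of case C past N21 and C24 past C25. At the saddle point the angle between the two ring planes of case C comes to 2°; it is about 60° before the turn and about 65° after the turn. Where C19 of case C passes N21, H20···H21 closes to 1.92 Å at the transition state.

B: Now the energies. Numbers mean gas-phase electronic energy, measured from the starting minimum. The calculation yields a barrier of 17.8 kcal/mol for case A and a climb of 11.1 kcal/mol to the saddle point for case B. It also gives a saddle point 5.6 kcal/mol above the start for case C. Each barrier comes from one starting conformer only.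

A: And the two ends of each turn? End minus start of case A comes to 0.1 kcal/mol, and the two count as level. The potential approximates ωB97M-V/def2-TZVPD. End minus start of case B is 0.0 kcal/mol, too little to call one the lower. A single way over the top was located in each molecule, and more may exist. The end minus the start of case C comes to 0.1 kcal/mol, and the two count as level. These molecules differ in more than the groups beside the axis.

B: Then give the ranking.

A: From the lowest barrier to the highest the order is case C, case B, case A.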